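The question: for the step `[CH2:8]=[N+:4]=[N-:7].COC(=O)[CH:1]=[C:6](C)C>>COC(=O)[C@H:1]1[N:7]=[N:4][CH2:8][C:6]1(C)C`, how high is the barrier, how long are the two forming bonds at the transition state, and where on the path does that transition state lie?

The forecaster could see the structures, the bonds that change, the level, the medium and the question; it could see no number from the calculation. As drawn, from left to right, this step is a 1,3-dipolar cycloaddition of a diazo compound to an alkene. Partner A is `[CH2:8]=[N+:4]=[N-:7]`, which bears N4, N7 and C8, and partner B is `COC(=O)[CH:1]=[C:6](C)C`, which bears C1 and C6.

In partner A, C8 is the carbon end and carries two hydrogens, N4 is the central nitrogen with a positive formal charge, and N7 is the terminal nitrogen with a negative one. In partner B, C1 carries the ester group and one hydrogen, while C6 carries two methyl groups, and the two carbons are joined by a double bond. As drawn, two bonds form: C8-C6 and N7-C1. The ring that closes holds five atoms: C1, N7, N4, C8 and C6. C8-N4 drops to a single bond, and C6-C1 drops to a single bond. N4 and N7 stand joined by a double bond in the drawn product, and both have lost their formal charges there. The ester group stays on C1 and the two methyl groups stay on C6.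

The forecaster reasoned that C8 should act as the nucleophilic end of partner A and C6 as the electrophilic end of partner B. It reasoned that the interaction between these two ends should be the stronger one, which would keep C8-C6 shorter than N7-C1 at the transition state. The forecaster expected the two methyl groups on C6 to stretch C8-C6 somewhat all the same. The forecaster expected those methyl groups to raise the barrier by hindering the approach at C6, and it thought that they would also leave the alkene less electron-poor. The forecaster reasoned from this to a figure for the barrier above the complex of the two partners. The forecaster judged that both forming bonds would still be elongated and the alkene only partly pyramidalized at the transition state, and it concluded that the transition state would be early.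

In the calculation, the path has a single stage. The reacting atoms form a ring of five atoms at the transition state. The optimised structure has C8-C6 at 2.13 Å at the transition state, and the forecast of 2.25 Å for C8-C6 came out 0.12 Å too long, which counts as a hit. The other forming bond stands at N7-C1 at 2.43 Å. The forecast of 2.55 Å for N7-C1 came out 0.12 Å too long, which counts as a hit. The finished ring has C8-C6 at 1.54 Å at the product end of the path and N7-C1 at 1.50 Å.

For the next question, bond orders are Wiberg bond orders in the IAO basis and charges are IAO charges, at B3LYP-D3(BJ)/def2-SVP. How far have the new bonds come at the saddle point? The computed structure has a bond order of 0.41 for C8-C6 at the transition state and a bond order of 0.23 for N7-C1. And the bonds that the partners bring with them? The same structure has a bond order of 1.26 for C8-N4, a bond order of 1.45 for C6-C1 and a bond order of 2.34 for N4-N7. C8-C6 has covered 42% of the way to its product bond order, and N7-C1 has covered 24% of the way to its product bond order. C8-C6 is further along than N7-C1 at the transition state. The two forming bonds have made 33% of their change in bond order on average at the transition state, with a synchronicity of 0.73 at the transition state. The blind forecast that the transition state would be early holds: the transition state is early.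

Now the energies. For this step, unless something else is named, an energy here is an electronic energy at PBE0-D3(BJ)/def2-TZVP on geometries from B3LYP-D3(BJ)/def2-SVP in the gas phase, and a barrier is counted from the complex of the two partners. What do the frontier orbitals of the separate partners look like? Partner A brings the HOMO of partner A at -6.1 eV at B3LYP-D3(BJ)/def2-SVP and the LUMO of partner A at -1.4 eV at B3LYP-D3(BJ)/def2-SVP. Partner B brings the HOMO of partner B at -7.1 eV at B3LYP-D3(BJ)/def2-SVP and the LUMO of partner B at -1.1 eV at B3LYP-D3(BJ)/def2-SVP. Between the two, the gap from the HOMO of partner A to the LUMO of partner B at B3LYP-D3(BJ)/def2-SVP, 5.0 eV, is smaller than the gap from the HOMO of partner B to the LUMO of partner A at B3LYP-D3(BJ)/def2-SVP, 5.7 eV. Charge moves as well: partner A has given up 0.15 e of charge at the transition state, and partner B has taken up 0.15 e of charge at the transition state.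

What does it cost to bring the partners into the shape of the saddle point? Each of them pays a price, and the electronic distortion energy of partner A at B3LYP-D3(BJ)/def2-SVP in the gas phase, 17.4 kcal/mol, is larger than that of partner B, 11.7 kcal/mol. Against this price stands an electronic interaction energy of -16.8 kcal/mol between the two distorted partners at the transition state at B3LYP-D3(BJ)/def2-SVP in the gas phase. The 17.4 kcal/mol of electronic energy to distort partner A, the 11.7 kcal/mol of electronic energy to distort partner B and the electronic interaction energy of -16.8 kcal/mol between them add up to the barrier of 12.3 kcal/mol in electronic energy above the separated molecules at B3LYP-D3(BJ)/def2-SVP in the gas phase.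

The step as drawn comes with a -27.7 kcal/mol reaction energy in electronic energy between the minima at the two ends of the path at PBE0-D3(BJ)/def2-TZVP//B3LYP-D3(BJ)/def2-SVP in the gas phase. How high is the climb from the complex? The calculation gives a barrier in electronic energy above the complex of the two partners at PBE0-D3(BJ)/def2-TZVP//B3LYP-D3(BJ)/def2-SVP in the gas phase that comes to 17.0 kcal/mol. The blind forecast of 13.0 kcal/mol for the barrier in electronic energy above the complex of the two partners at PBE0-D3(BJ)/def2-TZVP//B3LYP-D3(BJ)/def2-SVP in the gas phase came out 4.0 kcal/mol too low.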